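`F[C:3]([CH:1]=[CH2:5])=[CH2:8].O=C1C=C(Cl)C(=O)[CH:2]=[CH:6]1`

Student: If I quote a barrier for this cycloaddition, how far does the number depend on the level I name with it?

Tutor: Start with the bonds. C5-C6 forms and C8-C2 forms; these two new bonds join the fluorinated diene `F[C:3]([CH:1]=[CH2:5])=[CH2:8]` to the chloroquinone `O=C1C=C(Cl)C(=O)[CH:2]=[CH:6]1`. Within the diene, C5-C1 drops to a single bond and C3-C8 drops to a single bond, while C1-C3 rises to a double bond. In the quinone, C6-C2 drops to a single bond. The product is `O=C1C=C(Cl)C(=O)[C@@H:2]2[CH2:8][C:3](F)=[CH:1][CH2:5][C@H:6]12`, in which the fluorine still stands on C3 and the chlorine still stands on the untouched double bond of the quinone ring. At the saddle point the reacting atoms form a ring of six atoms, and the approach is exo.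

All structures, the saddle point and the minima on both sides, were optimised at B3LYP-D3(BJ)/def2-SVP, and every other level is a single point on those structures. A word on conventions: unless something else is named, an energy here is an electronic energy at B3LYP-D3(BJ)/def2-SVP in the gas phase, and a barrier is counted from the separated molecules.

How high is the climb at the geometry's own level? The answer is a barrier of 10.8 kcal/mol in electronic energy above the separated molecules at B3LYP-D3(BJ)/def2-SVP in the gas phase. And what does the step give back? The calculation finds a reaction energy in electronic energy between the separate, relaxed molecules of the two sides at B3LYP-D3(BJ)/def2-SVP in the gas phase that comes to -43.2 kcal/mol.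

Now keep the name of the basis set and take the level without the D3 term. Here we get a barrier of 21.5 kcal/mol in electronic energy above the separated molecules at B3LYP/def2-SVP//B3LYP-D3(BJ)/def2-SVP in the gas phase; going from B3LYP-D3(BJ)/def2-SVP to B3LYP/def2-SVP//B3LYP-D3(BJ)/def2-SVP, in electronic energy in the gas phase, raises the barrier, counted from the separated molecules, by 10.7 kcal/mol.

Next, put the D3 term back and exchange the basis set. That yields a barrier of 10.0 kcal/mol in electronic energy above the separated molecules at B3LYP-D3(BJ)/6-31G(d)//B3LYP-D3(BJ)/def2-SVP in the gas phase; going from B3LYP-D3(BJ)/def2-SVP to B3LYP-D3(BJ)/6-31G(d)//B3LYP-D3(BJ)/def2-SVP, in electronic energy in the gas phase, moves the barrier, counted from the separated molecules, by 0.8 kcal/mol, which counts as about the same.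

What about the three remaining levels, each with another functional and another basis set? One of them has a barrier of 16.4 kcal/mol in electronic energy above the separated molecules at M06-2X/def2-TZVP//B3LYP-D3(BJ)/def2-SVP in the gas phase, and going from B3LYP-D3(BJ)/def2-SVP to M06-2X/def2-TZVP//B3LYP-D3(BJ)/def2-SVP, in electronic energy in the gas phase, raises the barrier, counted from the separated molecules, by 5.6 kcal/mol. For the second, going from B3LYP-D3(BJ)/def2-SVP to ωB97M-V/def2-TZVP//B3LYP-D3(BJ)/def2-SVP, in electronic energy in the gas phase, raises the barrier, counted from the separated molecules, by 6.3 kcal/mol. For the third, going from B3LYP-D3(BJ)/def2-SVP to ωB97X-D/6-311+G(d,p)//B3LYP-D3(BJ)/def2-SVP, in electronic energy in the gas phase, raises the barrier, counted from the separated molecules, by 5.1 kcal/mol.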